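What actually happens in this step, `CC(C)(C)O[CH2:7][C:4][N:3](C)C>>CC(C)(C)O/[CH:7]=[CH:4]\[N:3](C)C`?

Start with the bonds that the drawing asks for: H7-C4 forms and H7-C7 breaks. Read from the two structures, the hydrogen H7 moves from C7 to its neighbour C4. As drawn, from left to right, this step is a 1,2-shift of hydrogen in a singlet carbene.

Now look at what stands on the two reacting carbons. C4 carries N3 with its two methyl groups, and it carries no hydrogen. C7 carries H7, a second hydrogen and the oxygen of the tert-butoxy group. In the product, C7-C4 rises to a double bond, and C4 holds the former H7 beside N3. That leaves several open questions. What do the two bonds to H7 look like at the transition state? Where on the path does that structure lie? How high is it, and where does the step end?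

Take the geometry. H7 starts out on C7, with H7-C7 measuring 1.11 Å at the reactant end of the path. On the other side of the path lies H7-C4 measuring 1.09 Å at the product end of the path. The optimised saddle point between them has 1.35 Å for H7-C4 and 1.35 Å for H7-C7 at the transition state.

Lengths alone leave out part of the story, and here the charges are IAO charges and the bond orders are of Wiberg's kind, in the IAO basis, at B3LYP-D3(BJ)/def2-SVP. How far has each bond come? The transition state shows an H7-C4 bond order of 0.43 at the transition state and an H7-C7 bond order of 0.45. Measured against the whole change, H7-C4 stands at 44% of its change in bond order, and H7-C7 stands at 51% of its change in bond order. On average the two forming and breaking bonds stand at 48% of their change in bond order, and the calculation puts a synchronicity of 0.93 at the transition state beside that figure.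

What about the bonds next to the moving hydrogen? The same structure has a C7-C4 bond order of 1.39 at the transition state and an N3-C4 bond order of 1.33.

And the charges, on the hydrogen and on the carbon that receives it? The reactant has H7 with a charge of 0.13 e at the reactant end of the path, and the saddle point has H7 with a charge of 0.17 e at the transition state. For the receiving carbon, the reactant has C4 with a charge of -0.21 e at the reactant end of the path, and the saddle point has C4 with a charge of -0.25 e at the transition state.

Where does all this place the structure on the path? The saddle point is central, and along the path the bonds change in one stage.

Now the height. Note first that what follows is electronic energy at ωB97M-V/def2-TZVP on geometries from B3LYP-D3(BJ)/def2-SVP in the gas phase, with each barrier counted from the minimum at the reactant end of the path, wherever nothing else is named. The calculation gives a barrier of 23.5 kcal/mol at ωB97M-V/def2-TZVP//B3LYP-D3(BJ)/def2-SVP in the gas phase, in electronic energy, above the minimum at the reactant end of the path.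

Where does the step end? Its two ends are separated by a -30.9 kcal/mol reaction energy at ωB97M-V/def2-TZVP//B3LYP-D3(BJ)/def2-SVP in the gas phase, in electronic energy, between the minima at the two ends of the path.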